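The forecaster thought at once of the oxygen bonded to the carbene carbon. That oxygen should feed a lone pair into the empty orbital of the carbene, and the carbene should be stabilised by it.

I write the drawing down before I go any further: `C[O:8][C:3]COC(F)(F)F.C[SiH3:9]>>C[O:8][C@H:3](COC(F)(F)F)[SiH2:9]C`. The step drawn here, read from left to right, is an insertion of a singlet carbene into the Si-H bond of a hydrosilane. Partner A is `C[O:8][C:3]COC(F)(F)F`, which bears C3 and O8, and partner B is `C[SiH3:9]`, which bears H9 and Si9.

I read the structures one atom at a time. C3 carries O8, and O8 carries a methyl group. C3 also carries a methylene, which leads through a second oxygen to a trifluoromethyl group. C3 has no hydrogen in partner A. Si9 carries a methyl group and three hydrogens, H9 among them. Two bonds form: C3-Si9 and C3-H9. One bond breaks: Si9-H9. In the product C3 carries O8, Si9, the former H9 and the methylene.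

Back to the forecaster's reasoning, one step at a time. The forecaster argued that the fluorinated arm would pull electron density weakly, which would keep C3 electrophilic enough to attack the silicon-hydrogen bond. The forecaster reasoned that H9 would bear negative character. H9 should lean toward the empty orbital of C3 while the silicon-hydrogen bond stretches, and silicon should come along behind it.

Then the height of the climb. The forecaster judged that the oxygen would leave a small electronic barrier that would stay above zero. It reasoned that two molecules joining into one transition structure should lose translational and rotational freedom. That loss would raise the free-energy barrier further. The forecaster inferred its figure from those two contributions.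

Then the shape of the saddle point. The forecaster concluded that the transition state would be early. The carbon-hydrogen distance should still be stretched well beyond a normal bond. The carbon-silicon bond would only be beginning to form, and silicon should still be largely attached to H9.

That is the whole forecast. I turn to the calculation now and take one item at a time.

Barriers are counted from the separated molecules; unless something else is named they are given in free energy (low modes after Grimme, 1 atm), in the gas phase, at ωB97M-V/def2-TZVP//B3LYP-D3(BJ)/def2-SVP.

I take the two ends of the step. Between them the calculation has a -57.9 kcal/mol reaction energy in free energy (low modes after Grimme, 1 atm) between the separate, relaxed molecules of the two sides at ωB97M-V/def2-TZVP//B3LYP-D3(BJ)/def2-SVP in the gas phase.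

The climb comes out as a barrier of 11.4 kcal/mol in free energy (low modes after Grimme, 1 atm) above the separated molecules at ωB97M-V/def2-TZVP//B3LYP-D3(BJ)/def2-SVP in the gas phase. The blind forecast of 12.0 kcal/mol for the barrier in free energy (low modes after Grimme, 1 atm) above the separated molecules at ωB97M-V/def2-TZVP//B3LYP-D3(BJ)/def2-SVP in the gas phase was 0.6 kcal/mol too high, which counts as a hit.

On to the geometry, beginning with the new carbon-silicon contact. In the optimised structure I read C3-Si9 at 2.48 Å at the transition state. The forecast of 2.65 Å for C3-Si9 was 0.17 Å too long. The path ends with C3-Si9 at 1.92 Å at the product end of the path.

The hydrogen comes next. Here I read C3-H9 at 2.07 Å at the transition state. The forecast of 1.55 Å for C3-H9 was 0.52 Å too short. The path closes with C3-H9 at 1.11 Å at the product end of the path.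

The bond that breaks starts from Si9-H9 at 1.50 Å at the reactant end of the path. Next comes Si9-H9 at 1.52 Å at the transition state.

Lengths alone leave me short of a position on the path, so I go to the electrons. Bond orders are Wiberg bond orders in the IAO basis and charges are IAO charges, at B3LYP-D3(BJ)/def2-SVP. The two new bonds show a C3-Si9 bond order of 0.24 at the transition state and a C3-H9 bond order of 0.11. The bond that breaks shows an Si9-H9 bond order of 0.81. Beside them I note an O8-C3 bond order of 1.44.

How far has each bond come? C3-Si9 has covered 25% of the way to its product bond order. C3-H9 has covered 12% of the way to its product bond order. The guess that silicon would come along behind H9 does not hold: C3-Si9 is further along than C3-H9. Si9-H9 has covered 15% of the way to its product bond order. On average the three forming and breaking bonds stand at 17% of their change in bond order. The blind forecast that the transition state would be early holds: the transition state is early.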